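Let us take our time with the drawing first: `C1C[N+:5]([O-:8])=[CH:3]C1.C[C:6]([N+](=O)[O-])=[CH2:1]>>C[C@@:6]1([N+](=O)[O-])[C@H:3]2CCC[N:5]2[O:8][CH2:1]1`. On the left stands `[O-:8][N+:5]1=[CH:3]CCC1`, a ring of five atoms with C3 doubly bonded to N5, a positive charge on N5 and a negative charge on O8. Its partner is `[CH2:1]=[C:6](C)[N+](=O)[O-]`, whose C6 carries a methyl group and a nitro group, while C1 is a bare methylene end. Two bonds form, C3-C6 and O8-C1. Along the way C3-N5 drops to a single bond, and C6-C1 drops to a single bond as well. The second member keeps all of this and swaps one group: its partner is `[CH2:1]=[C:6](C)C=O`, with a formyl group on C6 in place of the nitro group. The swapped group therefore sits directly on an atom that gains a bond, and C1, the atom next to it, gains the other.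

What would we say from these drawings alone? The forecaster thought that C6 would end up quaternary in both members. It judged that this would largely cancel in the comparison. The forecaster reasoned that the nitro group would be the stronger acceptor and would lower the empty orbital of the alkene further. It argued that the formyl group would activate the alkene too, though less strongly. The forecaster assumed that some twisting of the nitro group would trim this advantage and leave it standing. It expected the nitro member to have the lower barrier, and it guessed a size for the gap.

Now the barriers. The level is ωB97M-V/def2-TZVP//B3LYP-D3(BJ)/def2-SVP in the gas phase, the energies are given in electronic energy and a barrier is counted from the separated molecules, unless something else is named. The blind forecast that the nitro member would have the lower barrier holds: the barrier in electronic energy above the separated molecules at ωB97M-V/def2-TZVP//B3LYP-D3(BJ)/def2-SVP in the gas phase for the nitro member, 5.5 kcal/mol, is lower than that for the formyl member, 9.0 kcal/mol. The blind forecast of 2.5 kcal/mol for the gap by which the nitro member would lie below the other, both barriers taken in electronic energy above the separated molecules at ωB97M-V/def2-TZVP//B3LYP-D3(BJ)/def2-SVP in the gas phase, came out 1.0 kcal/mol too small, which counts as a hit. Going from the formyl group to the nitro group on C6, the barrier in electronic energy above the separated molecules at ωB97M-V/def2-TZVP//B3LYP-D3(BJ)/def2-SVP in the gas phase of the nitro member lies 3.5 kcal/mol below that of the formyl member.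

Let us now look at each transition state in turn. Both are exo, and the formyl member is s-trans. The charges are IAO charges and the bond orders are of Wiberg's kind, in the IAO basis, at B3LYP-D3(BJ)/def2-SVP. We changed a group on C6, and that atom is the one to ask about now. The charge on C6 at the transition state of the nitro member, -0.05 e, is more positive than that at the transition state of the formyl member, -0.11 e.

Next come the two forming bonds, C3-C6 at the substituted carbon and O8-C1 at the methylene end. At the transition state of the nitro member, O8-C1 is further along than C3-C6. How evenly do the two bonds change in each member? The synchronicity at the transition state of the nitro member, 0.68, is smaller than that at the transition state of the formyl member, 0.77. And what of their mean progress and the other reacting atoms? The two members are about the same in the mean share of their change in bond order that the two forming bonds have made, the charge on C3, the charge on O8 and the charge on C1, all at the transition state. Where on the path does each saddle point stand? The transition state is central in both members.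

Where does the step end? The reaction energy in electronic energy between the separate, relaxed molecules of the two sides at ωB97M-V/def2-TZVP//B3LYP-D3(BJ)/def2-SVP in the gas phase for the nitro member, -31.0 kcal/mol, is lower than that for the formyl member, -26.4 kcal/mol.

One more pair of barriers goes on the board. The barrier in electronic energy above the separated molecules at B3LYP-D3(BJ)/def2-SVP in the gas phase for the nitro member, 1.1 kcal/mol, is lower than that for the formyl member, 5.3 kcal/mol.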